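A: In `C/[N:9]=[CH:1]/[C:8](C1CCC1)=[C:3](/C)[CH3:5]>>C[NH:9]/[CH:1]=[C:8](/C1CCC1)[C:3](C)=[CH2:5]`, H5-N9 forms and H5-C5 breaks.
B: Walk the chain for me.
A: H5 sits on C5, and C5 is bonded to C3. Through C3, C8 and C1 the chain reaches N9, which carries a methyl group.
B: And the double bonds?
A: As drawn, C1-N9 drops to a single bond and C8-C1 rises to a double bond. C3-C8 drops to a single bond and C5-C3 rises to a double bond.
B: What do we call the step?
A: The step drawn here, read from left to right, is a [1,5] sigmatropic shift of hydrogen from a methyl group, cis to the imine carbon and facing the lone pair of nitrogen, to the nitrogen of a 1-azadiene, giving a dienamine.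
B: Then three questions. How high is the barrier? Does one saddle point carry one number? Where does the step end?
A: Height comes with a convention: barriers are counted from the reactant at its lowest located minimum; unless something else is named they are given in electronic energy, in the gas phase, at ωB97M-V/def2-TZVP//B3LYP-D3(BJ)/def2-SVP.
B: And on that count?
A: The saddle point has a barrier above the reactant at its lowest located minimum, in electronic energy at ωB97M-V/def2-TZVP//B3LYP-D3(BJ)/def2-SVP in the gas phase that comes to 27.7 kcal/mol.
B: Keep the structures and change the level. What then?
A: Level after level on the same structures (the saddle point and the minima on both sides, from B3LYP-D3(BJ)/def2-SVP), the barrier in electronic energy above the reactant at its lowest located minimum in the gas phase reads 23.8 kcal/mol at B3LYP-D3(BJ)/def2-SVP, 27.4 kcal/mol at B3LYP-D3(BJ)/6-31G(d), 26.5 kcal/mol at ωB97X-D/6-311+G(d,p) and 27.7 kcal/mol at ωB97M-V/def2-TZVP.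
B: Counted against the level that made the geometries?
A: Set against B3LYP-D3(BJ)/def2-SVP, B3LYP-D3(BJ)/6-31G(d)//B3LYP-D3(BJ)/def2-SVP raises the barrier, counted from the reactant at its lowest located minimum, by 3.6 kcal/mol, both in electronic energy in the gas phase. In the same comparison, set against B3LYP-D3(BJ)/def2-SVP, ωB97X-D/6-311+G(d,p)//B3LYP-D3(BJ)/def2-SVP raises the barrier, counted from the reactant at its lowest located minimum, by 2.7 kcal/mol, both in electronic energy in the gas phase.
B: Where does the step lead, then?
A: It ends in the dienamine `C=C(C)/C(=C\NC)C1CCC1`. The path shows a reaction energy of 1.5 kcal/mol between the minima at the two ends of the path, in electronic energy at B3LYP-D3(BJ)/def2-SVP in the gas phase. It also shows a reaction energy of 1.4 kcal/mol between the minima at the two ends of the path, in electronic energy at ωB97M-V/def2-TZVP//B3LYP-D3(BJ)/def2-SVP in the gas phase.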